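What changes between the two sides of `CCCC(C)(C)[C:7]#[CH:9].C[S:2][OH:6]>>CCCC(C)(C)/[CH:7]=[CH:9]/[S@:2](C)=[O:6]`, and what does the calculation assign to that change?

C7-H6 and C9-S2 have to be made, and O6-H6 has to be broken. The step drawn here, read from left to right, is a syn addition of a sulfenic acid to an alkyne over five centres, giving the vinyl sulfoxide.

On the left stand two molecules. One is the terminal alkyne `[CH:9]#[C:7]C(C)(C)CCC`, whose triple bond joins C7 to C9. C9 is the end carbon and carries one hydrogen; C7 carries a quaternary carbon, which bears two methyl groups and a propyl chain. The other is the sulfenic acid `C[S:2][OH:6]`: S2 carries a methyl group and a single bond to O6, and O6 carries H6. On the right stands one molecule, the vinyl sulfoxide `CCCC(C)(C)/[CH:7]=[CH:9]/[S@:2](C)=[O:6]`. The former H6 is bonded to C7 there, and S2 to C9. C7-C9 is drawn as a double bond, with one hydrogen on each of its carbons. The sulfur-oxygen bond, single in the acid, is drawn double in the product, and O6 carries no hydrogen. Across C7-C9 the drawing places S2 and the quaternary carbon trans to each other. S2 is a stereocentre in the product, drawn in one configuration; the alkyne and the acid have none.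

In this class two molecules become one; each reaction energy is the difference between the separate, relaxed molecules of the two sides: what the product side has, less what the reactant side has; the geometries, the harmonic frequencies and the energies all come from one level, B3LYP-D3(BJ)/def2-SVP in the gas phase; 298.15 K, every species an ideal gas at 1 atm. The electronic reaction energy of this step, -26.0 kcal/mol, becomes -11.1 kcal/mol in free energy: the correction amounts to +14.9 kcal/mol. The entropy term alone comes to +12.8 kcal/mol: the product is one molecule where two moved and turned freely, and that motion is now vibration; zero-point energy and thermal enthalpy make up the other +2.1 kcal/mol of the correction. For the 22,021 computed steps of whatever class in which two molecules become one, the largest with 28 non-hydrogen atoms, the corrections centre on a median of +18.1 kcal/mol, with four in five between +16.1 kcal/mol and +19.7 kcal/mol; so a step of no known class is estimated by its electronic reaction energy plus 18.1 kcal/mol, with 2.0 kcal/mol as the margin. The margin is too narrow for some kinds of joining, though, whose correction is only about 15 kcal/mol. In this one class 289 steps are counted: median correction +15.2 kcal/mol, four fifths of them between +14.0 kcal/mol and +16.5 kcal/mol; the step told here stands inside that range. To estimate the reaction energy in free energy of a further step of this class, add 15.2 kcal/mol to its electronic reaction energy and allow 1.3 kcal/mol (how far that range reaches from its median); neither margin says how accurate a reaction energy is at this level: each measures the spread of the correction. The coarser rule, worked on this step, gives -7.9 kcal/mol where the calculation has -11.1 kcal/mol: 3.2 kcal/mol apart, outside the coarser rule's margin of 2.0 kcal/mol. By the class's rule the estimate is -26.0 kcal/mol plus 15.2 kcal/mol, or -10.8 kcal/mol: a gap of 0.3 kcal/mol to the computed -11.1 kcal/mol, inside that rule's margin of 1.3 kcal/mol; of the two the class's rule lands nearer.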